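Frontier orbital energies first, before anything else. Partner A is `[CH:4]#[C:5]C(C)=O`, which bears C4 and C5, and partner B is `C[S:8][OH:7]`, which bears H7, O7 and S8. Partner A has the HOMO of partner A at -7.4 eV at B3LYP-D3(BJ)/def2-SVP and the LUMO of partner A at -1.8 eV at B3LYP-D3(BJ)/def2-SVP. Partner B has the HOMO of partner B at -6.1 eV at B3LYP-D3(BJ)/def2-SVP and the LUMO of partner B at -0.1 eV at B3LYP-D3(BJ)/def2-SVP. Which filled orbital faces which empty one across the narrower gap? The gap from the HOMO of partner B to the LUMO of partner A at B3LYP-D3(BJ)/def2-SVP, 4.3 eV, is smaller than the gap from the HOMO of partner A to the LUMO of partner B at B3LYP-D3(BJ)/def2-SVP, 7.4 eV. Note to self: check this against the charges further down.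

Now the structures. Drawn out, the step is `CC(=O)[C:5]#[CH:4].C[S:8][OH:7]>>CC(=O)/[CH:5]=[CH:4]/[S@@:8](C)=[O:7]`. As drawn, from left to right, this step is a syn addition of a sulfenic acid to an alkyne over five centres, giving the vinyl sulfoxide.

Reading the labels: C4 is the terminal alkyne carbon and carries one hydrogen, and C5 is the inner alkyne carbon, bonded to the acetyl group. In partner B, S8 holds the methyl group and O7, and O7 holds H7. Two bonds form, C4-S8 and C5-H7, and one breaks, O7-H7. H7 ends up on C5, S8 ends up on C4, and O7 stays on S8. C5-C4 is drawn as a triple bond on the left and as a double bond on the right, and S8-O7 as a single bond on the left and as a double bond on the right.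

Open questions. Do the three bond changes share one saddle point? How far has each one come there? Which partner loses charge? How high is the climb, and where does the step end?

A convention for these notes: bond orders are Wiberg bond orders in the IAO basis and charges are IAO charges, at B3LYP-D3(BJ)/def2-SVP.

At the saddle point, the optimised structure has 1.62 Å for C5-H7 and 2.22 Å for C4-S8 and 1.07 Å for O7-H7 at the transition state. For scale, compare an O7-H7 distance of 0.97 Å at the reactant end of the path, a C5-H7 distance of 1.10 Å at the product end of the path and a C4-S8 distance of 1.80 Å. Bond orders come next: C4-S8 with a bond order of 0.49 at the transition state, C5-H7 with a bond order of 0.23 and O7-H7 with a bond order of 0.63. Between the alkyne carbons the calculation has C5-C4 with a bond order of 2.30.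

How far along is each bond on its own scale? C4-S8 stands at 55% of its change in bond order. C5-H7 stands at 24% of its change in bond order, and O7-H7 stands at 25% of its change in bond order. At the transition state, C5-H7 is less advanced than C4-S8, and C4-S8 is further along than O7-H7 at the transition state. At the transition state, O7-H7 and C5-H7 are about equally far along. Along the path O7-H7 and C5-H7 change together. Along the path the bonds change in one stage, with a synchronicity of 0.71 at the transition state.

Where does this point lie between the two ends? The saddle point is early. On average the three forming and breaking bonds stand at 35% of their change in bond order at the transition state.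

Back to the orbital note: which partner gives up charge? Partner B has given up 0.31 e of charge at the transition state, and partner A has taken up 0.31 e of charge at the transition state. Sulfur is the atom to check, with 0.32 e on S8 at the reactant end of the path beside 0.69 e on S8 at the transition state.

Energy comes last in these notes. Unless something else is named, an energy here is an electronic energy at ωB97M-V/def2-TZVP on geometries from B3LYP-D3(BJ)/def2-SVP in the gas phase and a barrier is counted from the separated molecules. The calculation puts the climb at a barrier of 7.1 kcal/mol above the separated molecules, in electronic energy at ωB97M-V/def2-TZVP//B3LYP-D3(BJ)/def2-SVP in the gas phase. The step ends at a reaction energy of -35.0 kcal/mol between the separate, relaxed molecules of the two sides, in electronic energy at ωB97M-V/def2-TZVP//B3LYP-D3(BJ)/def2-SVP in the gas phase.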